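`Cl[C:6]1=[CH:9][CH:1]=[CH:3]C1.O=C1C=CC(=O)[CH:5]=[C:7]1F`

The bonds change within a ring of six atoms at the saddle point, made up of C6, C9, C1 and C3 of the diene `ClC1=CC=CC1` and of C5 and C7 of the quinone `O=C1C=CC(=O)C(F)=C1`. With labels the step reads `Cl[C:6]1=[CH:9][CH:1]=[CH:3]C1.O=C1C=CC(=O)[CH:5]=[C:7]1F>>O=C1C=CC(=O)[C@@H:5]2[C@H:3]3C[C@:6](Cl)([CH:9]=[CH:1]3)[C@:7]12F`. In the diene, C6 carries the chlorine and C3 is the other end of the four-carbon unit; a methylene group links C6 and C3 into a five-membered ring. In the quinone, C7 carries the fluorine and C5 is its neighbour across the double bond. Two bonds form, C6-C7 and C3-C5. The bonds C6-C9, C1-C3 and C7-C5 each drop to a single bond, and C9-C1 rises to a double bond. The halogen-bearing carbons C6 and C7 thus become joined, and the product `O=C1C=CC(=O)[C@]2(F)[C@H]1[C@@H]1C=C[C@@]2(Cl)C1` holds the methylene group as a bridge. The approach located in the calculation is the endo one.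

The saddle point and the minima on both sides of it were optimised once, and every further level enters as a single point on those structures. What is shown below concerns these levels and this saddle point alone. Two questions are open. How high is the barrier at each level? How far does each value stand from that of the geometry's own level?

As to the convention, the level is B3LYP-D3(BJ)/def2-SVP in the gas phase and the energies are given in electronic energy, unless something else is named; a barrier is counted from the separated molecules. For the cycloaddition itself, the barrier in electronic energy above the separated molecules in the gas phase, always with the saddle point and the minima on both sides as optimised at B3LYP-D3(BJ)/def2-SVP, comes to 5.8 kcal/mol at B3LYP-D3(BJ)/def2-SVP, 5.6 kcal/mol at B3LYP-D3(BJ)/6-31G(d), 11.6 kcal/mol at M06-2X/def2-TZVP, 6.8 kcal/mol at PBE0-D3(BJ)/def2-TZVP, 10.0 kcal/mol at ωB97X-D/def2-SVP and 15.0 kcal/mol at ωB97X-D/def2-TZVP.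

The reaction energies come next, in the same order of levels. The geometry's own level yields a reaction energy in electronic energy between the separate, relaxed molecules of the two sides at B3LYP-D3(BJ)/def2-SVP in the gas phase that comes to -22.5 kcal/mol. With the other basis set for the same functional the result is a reaction energy in electronic energy between the separate, relaxed molecules of the two sides at B3LYP-D3(BJ)/6-31G(d)//B3LYP-D3(BJ)/def2-SVP in the gas phase that comes to -22.9 kcal/mol. The next single point returns a reaction energy in electronic energy between the separate, relaxed molecules of the two sides at M06-2X/def2-TZVP//B3LYP-D3(BJ)/def2-SVP in the gas phase that comes to -22.2 kcal/mol. Then comes a reaction energy in electronic energy between the separate, relaxed molecules of the two sides at PBE0-D3(BJ)/def2-TZVP//B3LYP-D3(BJ)/def2-SVP in the gas phase that comes to -25.0 kcal/mol. The remaining pair of single points provides a reaction energy in electronic energy between the separate, relaxed molecules of the two sides at ωB97X-D/def2-SVP//B3LYP-D3(BJ)/def2-SVP in the gas phase that comes to -29.4 kcal/mol and a reaction energy in electronic energy between the separate, relaxed molecules of the two sides at ωB97X-D/def2-TZVP//B3LYP-D3(BJ)/def2-SVP in the gas phase that comes to -22.0 kcal/mol.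

The shifts of the barrier are now taken level by level. Set against B3LYP-D3(BJ)/def2-SVP, B3LYP-D3(BJ)/6-31G(d)//B3LYP-D3(BJ)/def2-SVP moves the barrier, counted from the separated molecules, by 0.2 kcal/mol, which counts as about the same, both in electronic energy in the gas phase. Set against B3LYP-D3(BJ)/def2-SVP, M06-2X/def2-TZVP//B3LYP-D3(BJ)/def2-SVP raises the barrier, counted from the separated molecules, by 5.9 kcal/mol, both in electronic energy in the gas phase. Set against B3LYP-D3(BJ)/def2-SVP, PBE0-D3(BJ)/def2-TZVP//B3LYP-D3(BJ)/def2-SVP raises the barrier, counted from the separated molecules, by 1.1 kcal/mol, both in electronic energy in the gas phase. For the last functional there are two entries: set against B3LYP-D3(BJ)/def2-SVP, ωB97X-D/def2-SVP//B3LYP-D3(BJ)/def2-SVP raises the barrier, counted from the separated molecules, by 4.2 kcal/mol, both in electronic energy in the gas phase. Finally, set against B3LYP-D3(BJ)/def2-SVP, ωB97X-D/def2-TZVP//B3LYP-D3(BJ)/def2-SVP raises the barrier, counted from the separated molecules, by 9.3 kcal/mol, both in electronic energy in the gas phase.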